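`O=[N+]([O-])c1ccc(-c2ccc(-[c:2]3[o:3][c:7](=O)[s:8][n:5]3)o2)cc1`

Working outward from the reacting atoms, a furan ring sits on C2, that furan carries a para-nitrophenyl group at its other carbon next to the ring oxygen, and C7 bears a carbonyl oxygen with no label of its own: `O=[N+]([O-])c1ccc(-c2ccc(-[c:2]3[o:3][c:7](=O)[s:8][n:5]3)o2)cc1>>O=[C:7]=[O:3].O=[N+]([O-])c1ccc(-c2ccc([C:2]#[N+:5][S-:8])o2)cc1`. The step drawn here, read from left to right, is a loss of carbon dioxide from a 1,3,4-oxathiazol-2-one to a nitrile sulfide. The reactant, `O=[c:7]1[o:3][c:2](-c2ccc(-c3ccc([N+](=O)[O-])cc3)o2)[n:5][s:8]1`, is one molecule with three rings in a row: a five-membered heterocycle, the furan and the benzene ring, with the nitro group on the benzene ring opposite the furan. The heterocycle runs carbon, oxygen, carbon, sulfur, nitrogen and back to the starting carbon. In it, C2 is bonded to O3 and N5, C7 lies between O3 and S8, and S8 is bonded to N5. N5, O3 and S8 carry nothing outside the ring, and no hydrogen sits on any labelled atom. The product side holds two molecules. `O=[C:7]=[O:3]` is carbon dioxide, with C7 in the middle and O3 and the carbonyl oxygen on its two sides. `O=[N+]([O-])c1ccc(-c2ccc([C:2]#[N+:5][S-:8])o2)cc1` is the nitrile sulfide, a chain of C2, N5 and S8 on the furan, with a formal plus charge on N5 and a formal minus charge on S8. C2-O3 breaks, and S8-C7 breaks. C7-O3 rises to a double bond. C2-N5, drawn double in the ring, is drawn triple in the nitrile sulfide. No pair of atoms that stood apart in the reactant is joined in the products. Electronic energies in the gas phase are used throughout; reaction energies are differences between the separate, relaxed molecules of the two sides; one set of geometries, optimised at B3LYP-D3(BJ)/def2-SVP, serves both levels. This step's reaction energy reads 8.7 kcal/mol at B3LYP/def2-SVP and 13.3 kcal/mol at B3LYP-D3(BJ)/def2-SVP, a shift of +4.6 kcal/mol. In this class, with 261 steps counted, the median shift is +4.8 kcal/mol and eight of ten fall between +4.5 kcal/mol and +5.3 kcal/mol; this step is among those counted and lies inside that span. As to a further step of the class, the class's rule gives that step's reaction energy at B3LYP-D3(BJ)/def2-SVP as the one at B3LYP/def2-SVP plus 4.8 kcal/mol, usually to within 0.5 kcal/mol, as far as that span reaches from the median; that margin is on the change of level alone. Worked on this step, 8.7 kcal/mol plus 4.8 kcal/mol makes 13.5 kcal/mol, against 13.3 kcal/mol at B3LYP-D3(BJ)/def2-SVP; the two values lie 0.2 kcal/mol apart, inside the margin.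

How often such an estimate holds was counted on some computed cases of the class; for further cases it may hold less often.

On the same geometries the more reliable ωB97M-V/def2-TZVP gives this step a reaction energy of +22.4 kcal/mol.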